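At the reactant end of the path stand a sulfine and an alkyne, drawn here with their product as `C/[C:1](c1ccc(C#N)cc1)=[S+:5]\[O-:9].C[C:6]#[C:3]Br>>C[C@:1]1(c2ccc(C#N)cc2)[S:5][O:9][C:6](C)=[C:3]1Br`. In the sulfine, C1 carries a methyl group and a para-cyanophenyl ring and is double-bonded to S5, which bears the formal positive charge. S5 is singly bonded to O9, which bears the formal negative charge. In the alkyne, a triple bond joins C6, which carries a methyl group, to C3, which carries the bromine. The step drawn here, read from left to right, is a 1,3-dipolar cycloaddition of a sulfine (a thiocarbonyl oxide) to an alkyne.

The drawn product holds a ring of five atoms, running C1, S5, O9, C6, C3 and back to C1. Two bonds form, C1-C3 and O9-C6, so the drawing pairs the carbon of the sulfine with the bromine-bearing end of the alkyne, and the oxygen with the methyl-bearing end. C1-S5 drops to a single bond. C3-C6, a triple bond in the alkyne, stands as a double bond in the ring. S5-O9 is drawn as a single bond on both sides. C1 carries four different groups in the product: the methyl group, the para-cyanophenyl ring, S5 and C3. The formal charges on S5 and O9 are absent from the drawn ring. What the drawing leaves open is where the transition state lies on the path, how high it stands and how far the forming bonds have come there.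

Throughout, the level is B3LYP-D3(BJ)/def2-SVP in the gas phase and the energies are given in electronic energy, unless something else is named; a barrier is counted from the complex of the two partners. For the bonds, the bond orders are of Wiberg's kind, in the IAO basis. The path has a single stage.

Where along the path does the transition state lie? The transition state lies at 35% of the stretch of the path in which the bonds change. How high does it stand? The climb comes to a 20.0 kcal/mol barrier in electronic energy above the complex of the two partners at B3LYP-D3(BJ)/def2-SVP in the gas phase. Beside it stands a 26.5 kcal/mol barrier in electronic energy above the complex of the two partners at ωB97M-V/def2-TZVP//B3LYP-D3(BJ)/def2-SVP in the gas phase. How far have the two forming bonds come at the transition state? The two forming bonds have made 28% of their change in bond order at the transition state, on average: by that measure (under 40% early, over 60% late) it is early; where it lies on the way, in per cent of the stretch, is another measure.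

Attention now turns to C1-C3 and O9-C6: at 48% of the stretch of the path in which the bonds change the electronic energy at B3LYP-D3(BJ)/def2-SVP in the gas phase is 17.3 kcal/mol above the complex of the two partners, with C1-C3 at 2.13 Å (bond order 0.48), O9-C6 at 2.03 Å (0.44). The same pair, C1-C3 and O9-C6, comes up once more: at 98% of that stretch the energy is -35.4 kcal/mol, with C1-C3 at 1.61 Å (bond order 0.94), O9-C6 at 1.42 Å (0.99).

The point at 98% of that stretch is not the path's end: its energy stands 17.9 kcal/mol above the minimum at the product end of the path. The step as a whole has a -53.3 kcal/mol reaction energy in electronic energy between the minima at the two ends of the path at B3LYP-D3(BJ)/def2-SVP in the gas phase. A basis as small as def2-SVP describes oxidised sulfur poorly. With the geometries unchanged, a better level, ωB97M-V/def2-TZVP, gives this step a reaction energy of -48.4 kcal/mol.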